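`CS[C:6](=[S:9])[O:5][C@@:1](C)(Cc1ccco1)[CH3:4]`

Three bonds are your business here, H4-S9, H4-C4 and C1-O5, and you read them off the reaction as drawn: `CS[C:6](=[S:9])[O:5][C@@:1](C)(Cc1ccco1)[CH3:4]>>CS[C:6]([SH:9])=[O:5].C[C:1](Cc1ccco1)=[CH2:4]`. As drawn, from left to right, this step is a Chugaev elimination. What stands on the left? One molecule, a xanthate ester, in which S9 is the thione sulfur on C6 and O5 links C6 to C1. And what sits at C1? It is a tertiary carbon, and beyond C4 and O5 it bears a methyl group and a furylmethyl group. C4 is a methyl carbon, and H4 is one of its three hydrogens. What stands on the right? Two molecules, neither with a formal charge. One is the methyl ester of dithiocarbonic acid, with H4 as the thiol hydrogen on S9 and O5 as the carbonyl oxygen. The other is a furan whose side arm carries an alkene: C4 is now its methylene end and C1 its inner carbon. Which bond is new? H4-S9 forms. Which are gone? H4-C4 breaks, and C1-O5 breaks. What becomes of the bonds in between? C4-C1 rises to a double bond, O5-C6 rises to a double bond, and C6-S9 drops to a single bond. At the transition state, H4, S9, C6, O5, C1 and C4 form a ring of six atoms. The level is B3LYP-D3(BJ)/def2-SVP in the gas phase, for geometries and harmonic frequencies too; both reaction energies are differences between the separate, relaxed molecules of the two sides, product side less reactant side; the class is one in which one molecule becomes two. The correction of this step is -4.5 kcal/mol: its reaction energy is 17.4 kcal/mol in electronic energy and 12.9 kcal/mol with zero-point energy. Zero-point energy is what vibrations hold even at absolute zero; where one molecule splits, some of its vibrations turn into translation and rotation of the two parts, which takes from the product side's zero-point energy. Across all classes, over 8,144 computed steps in which one molecule becomes two (none larger than 24 non-hydrogen atoms), the median of the corrections is -3.8 kcal/mol and four in five fall between -5.0 kcal/mol and -2.4 kcal/mol; a step of an unknown class can go by this: take 3.8 kcal/mol off its electronic reaction energy, give or take 1.4 kcal/mol. Set apart as this class, 152 counted steps show a median correction of -5.0 kcal/mol, with -5.5 kcal/mol to -4.5 kcal/mol for four in five; this step lies at the upper end of that range. The finer rule puts the reaction energy with zero-point energy of a further step of the class at its electronic reaction energy less 5.0 kcal/mol, margin 0.5 kcal/mol (how far that range reaches from its median); the margins told here describe the correction's spread, not the reaction energy's accuracy. On this step the coarser rule gives 13.6 kcal/mol against 12.9 kcal/mol computed: 0.7 kcal/mol apart, inside the coarser rule's margin of 1.4 kcal/mol. The class's rule, worked likewise: 17.4 kcal/mol less 5.0 kcal/mol gives 12.4 kcal/mol, 0.5 kcal/mol from the computed 12.9 kcal/mol, inside the class's margin of 0.5 kcal/mol; the nearer estimate is the class's.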